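Reading the groups off the drawing, left side of the arrow. In `CO[B:9](OC)[CH2:5]/[CH:6]=[CH:2]/Cl`, the methylene carbon C5 carries boron, B9, and B9 has two methoxy groups; the next carbon along, C6, is double-bonded to C2, and C2 carries a chlorine atom. Chlorine and C5 are drawn trans across that double bond. In `c1coc([CH:8]=[O:4])n1`, C8 is an aldehyde carbon, double-bonded to O4 and attached to a five-membered oxazole ring at the ring carbon between the ring oxygen and the ring nitrogen. The right side is one molecule, `CO[B:9](OC)[O:4][C@@H:8](c1ncco1)[C@H:2](Cl)[CH:6]=[CH2:5]`.

The step drawn here, read from left to right, is an allylboration of an aldehyde.

Two bonds form. C2-C8 is the new bond between the chlorine-bearing carbon and the aldehyde carbon, and B9-O4 is the new bond between boron and the aldehyde oxygen. One bond breaks: C5-B9 is lost, and C5 is a terminal methylene in the product. C6-C5 rises to a double bond, C2-C6 drops to a single bond, and O4-C8 drops to a single bond. On the product side, C6 and C5 make up a vinyl group on C2. B9 has three oxygen atoms on it, O4 and the two methoxy oxygens, which makes the product a borate ester. C2 and C8 are neighbouring stereocentres there, each drawn with a defined configuration.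

Energies, geometries and harmonic frequencies alike come from B3LYP-D3(BJ)/def2-SVP, gas phase; throughout this class two molecules become one; each reaction energy is the difference between the separate, relaxed molecules of the two sides: what the product side has, less what the reactant side has. The electronic reaction energy of this step, -45.1 kcal/mol, becomes -42.0 kcal/mol with zero-point energy: the correction amounts to +3.1 kcal/mol. Joining two molecules into one turns part of their free motion into vibrations; each vibration holds zero-point energy even at absolute zero, and the product side carries more of that energy. Over all 22,029 computed steps in which two molecules become one, whatever their class, none larger than 28 non-hydrogen atoms, the median of the corrections is +4.5 kcal/mol and four in five fall between +3.4 kcal/mol and +5.6 kcal/mol; a step of an unknown class can go by this: add 4.5 kcal/mol to its electronic reaction energy, give or take 1.1 kcal/mol. That margin comes from the classes counted, most of them cycloadditions, and holds less often outside them. Within the class, over 98 counted steps, the correction has its median at +4.0 kcal/mol; +3.3 kcal/mol to +4.6 kcal/mol holds four of five; this step's own correction lies under that range. On a further step of the class the estimate of the reaction energy with zero-point energy is its electronic reaction energy plus 4.0 kcal/mol, give or take 0.7 kcal/mol, as far as that range reaches from the median; neither margin says how accurate a reaction energy is at this level: each measures the spread of the correction. For this step the count of molecules alone leads to -40.6 kcal/mol, the calculation to -42.0 kcal/mol: a gap of 1.4 kcal/mol, outside the count's margin of 1.1 kcal/mol. By the class's rule the estimate is -45.1 kcal/mol plus 4.0 kcal/mol, or -41.1 kcal/mol: a gap of 0.9 kcal/mol to the computed -42.0 kcal/mol, outside that rule's margin of 0.7 kcal/mol; of the two the class's rule lands nearer.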